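Faced with `c1(-c2nn3c(c2)nccc3-c2[cH:4][cH:1][c:3](OC(F)F)c(OCC3CC3)c2)cccc(C(=O)O)c1.[CH3:5]>>c1(C2=CC(=[C:3]([C@H:1]([CH3:5])[CH:4]2)OC(F)F)OCC2CC2)ccnc2cc(nn21)-c1cccc(C(O)=O)c1`, the forecaster reasoned that a methyl radical would attach to an unactivated ring carbon. The drawing shows an addition of a small carbon radical to a ring carbon of a six-membered aromatic ring. The new bond C1-C5 forms at C1, which carries a hydrogen in the reactant and is bonded to C3, bearing the difluoromethoxy group, and to C4, bearing hydrogen. C4-C1 and C1-C3 each drop to a single bond in the drawn product.

The forecaster reasoned that C1 would pyramidalise and that the ring would become a cyclohexadienyl radical. The forecaster argued that forming the new sigma bond would repay the loss of ring stabilisation. To the forecaster the unpaired spin in the adduct would lie mainly on C4, on C3 and on the ring carbon para to C1. The forecaster reasoned that the heteroaryl substituent would stand on a nodal position of this pentadienyl system and offer little direct stabilisation. The barrier should therefore stay close to that of a simple benzene ring. The forecaster thought the difluoromethoxy group could give the spin a little lone-pair stabilisation, though its fluorines should weaken that donation. The methyl radical was thought to be nearly neutral to slightly nucleophilic, so polar effects from the ether groups should roughly cancel. The forecaster reasoned that bringing two separate species together at the standard state would add a translational and rotational entropy cost to the electronic barrier. The free energy barrier would combine both contributions. The forming bond C1-C5 should be long at the saddle point.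

In the calculation the reactant ring has C4-C1 measuring 1.39 Å at the start of the path and C1-C3 measuring 1.38 Å at the reactant end of the path. At the transition state the computed structure has C1-C5 of length 2.15 Å at the saddle; the forecast of 2.28 Å for C1-C5 is 0.13 Å longer than the calculated value. The ring bonds in that structure show C4-C1 measuring 1.42 Å at the saddle point and C1-C3 measuring 1.40 Å at the transition state. The product has C1-C5 at 1.54 Å in the path's last minimum, C4-C1 measuring 1.49 Å at the product end of the path and C1-C3 measuring 1.49 Å at the product end of the path.

The energetics of the step rest on one convention: barriers count from the separate molecules, as gas-phase free energy (1 atm, 298 K, Grimme's treatment of low modes). Both geometries and energies stem from the neural network potential OrbMol v2. The calculation yields a reaction energy of -2.0 kcal/mol between the separate, relaxed molecules of both sides. Computed for this step is a barrier that comes to 20.6 kcal/mol. The blind forecast of 18.0 kcal/mol for the barrier lies 2.6 kcal/mol under the calculated value. The barrier belongs to one starting conformer. The potential was trained to match ωB97M-V/def2-TZVPD. To match DFT on steps of this kind, the energy of the separated reactants was raised by four tenths of a kcal/mol.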